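Student: When the azo compound adds across the carbonyl group of formic acid, where along the path does the energy peak, and what are the two new bonds doing there?

Start with what is drawn. Formic acid, `O[CH:5]=[O:6]`, has a carbon C5 that bears a hydrogen, a hydroxyl group and the doubly bonded oxygen O6. The azo compound, `C/[N:1]=[N:8]/C`, has two nitrogens, N1 and N8, joined by a double bond, and each nitrogen bears one methyl group. In the product `C[N:1]1[N:8](C)[O:6][CH:5]1O` these four atoms are the members of a ring. Two bonds are new, N1-C5 and N8-O6. C5-O6 drops to a single bond, and N8-N1 drops to a single bond as well. At the transition state the reacting atoms form a ring of four atoms.

A forecaster who saw only these structures reasoned as follows. The forecaster thought that an even closure of both bonds would be unfavourable for two double bonds meeting in a small ring. It reasoned that C5 should be the electrophilic site and that the lone pair on N1 could attack it. The forecaster therefore expected N1-C5 to change before N8-O6. It reasoned that electron density would be pushed onto O6, so that the ring should shut afterwards. The forecaster expected the transition state to be late. The forecaster pictured the path as running in two stages, an addition that would be followed by ring closure. It also expected the loss of both pi bonds and the weak donor ability of the azo nitrogen to make the climb costly.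

Now walk the path. Two conventions come before anything else: by bond order is meant the Wiberg bond order in the IAO basis, and what follows is electronic energy at B3LYP-D3(BJ)/def2-SVP in the gas phase wherever nothing else is named, with each barrier counted from the complex of the two partners.

Look at the two forming contacts near the reactant end: at 24% of the stretch of the path in which the bonds change the electronic energy at B3LYP-D3(BJ)/def2-SVP in the gas phase is 22.3 kcal/mol above the complex of the two partners, with N1-C5 at 2.01 Å (bond order 0.23), N8-O6 at 2.60 Å (0.02).

Next, find the top of the hill. In the calculation the transition state comes at 72% of the stretch of the path in which the bonds change. The top itself amounts to a barrier of 69.6 kcal/mol in electronic energy above the complex of the two partners at B3LYP-D3(BJ)/def2-SVP in the gas phase. The second method gives a barrier of 72.1 kcal/mol in electronic energy above the complex of the two partners at ωB97M-V/def2-TZVP//B3LYP-D3(BJ)/def2-SVP in the gas phase. On the height, the blind forecast of 40.0 kcal/mol for the barrier in electronic energy above the complex of the two partners at B3LYP-D3(BJ)/def2-SVP in the gas phase was 29.6 kcal/mol too low. As for the location, the blind forecast that the transition state would be late holds: judged by how far the bond changes have come, the transition state is late.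

Compare the two new bonds at that top: at the transition state, N8-O6 is less advanced than N1-C5. Concerning the sequence along the whole path, the blind forecast that N1-C5 would change before N8-O6 along the path has the numbers leaning in its favour: they put N1-C5 ahead, though not by enough on every measure for a firm call. The forecast that the path would run in two stages does not hold: along the path the bonds change in one stage.

Finally, look at the same two contacts close to the product end, where the ring is all but drawn: at 97% of the stretch of the path in which the bonds change the electronic energy at B3LYP-D3(BJ)/def2-SVP in the gas phase is 56.7 kcal/mol above the complex of the two partners, with N1-C5 at 1.48 Å (bond order 0.93), N8-O6 at 1.69 Å (0.83).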